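`[CH2:5]=[O+:7][O-:1].C1COC(C[OH:2])O1>>C1COC(C[O:2][CH2:5][O:7][OH:1])O1`

`[CH2:5]=[O+:7][O-:1].Fc1ccccc1C[OH:2]>>Fc1ccccc1C[O:2][CH2:5][O:7][OH:1]`

The two reactions shown share their class: either one, taken from left to right as drawn, is an addition of the O-H bond of a single water or alcohol molecule across a carbonyl oxide, computed in the gas phase.

Same in the 1,3-dioxolan-2-yl member and the 2-fluorophenyl member: the left-hand side holds the carbonyl oxide, with C5 doubly bonded to O7 and O1 singly bonded to O7, and beside it an alcohol whose hydroxyl oxygen O2 carries H2. O7 has the formal plus charge, O1 the formal minus charge. The right-hand side is one neutral molecule, a chain in which the alcohol's carbon is bonded to O2, then C5, O7, O1 and H2. New on that side are C5-O2 and O1-H2. O2-H2 is gone. C5-O7 drops to a single bond.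

The group that changes stands on the alcohol's carbon. In the 1,3-dioxolan-2-yl member it is a five-membered ring holding two oxygens, attached through the carbon between them. In the 2-fluorophenyl member it is a six-membered carbon ring, attached through a ring carbon whose neighbour bears fluorine. On both sides of either reaction the group sits one carbon away from O2, and none of its own atoms has a bond that changes.

The four numbers rest on the structures optimised at B3LYP-D3(BJ)/def2-SVP, on which the harmonic frequencies are computed at the same level; what is compared throughout is the reaction energy at B3LYP-D3(BJ)/def2-SVP in the gas phase; either member's reaction energy is a difference between the separate, relaxed molecules of the two sides: right-hand side less left-hand side; lower means more negative or less positive, and a lower member is named only where the two differ by more than 1.0 kcal/mol; in the free energies the temperature is 298.15 K and each molecule is an ideal gas at 1 atm; where two molecules become one, the free motion of two is traded for vibration in one, and the entropy so lost puts the reaction energy in free energy above the electronic one.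

The 1,3-dioxolan-2-yl member has a reaction energy of -53.9 kcal/mol in electronic energy, the 2-fluorophenyl member one of -55.8 kcal/mol; the difference comes to 1.9 kcal/mol, and the lower value belongs to the 2-fluorophenyl member.

In free energy, -37.3 kcal/mol is computed as the reaction energy of the 1,3-dioxolan-2-yl member, -40.2 kcal/mol as that of the 2-fluorophenyl member; the difference comes to 2.9 kcal/mol, and the lower value belongs to the 2-fluorophenyl member.

The difference, the 2-fluorophenyl member's reaction energy less the 1,3-dioxolan-2-yl member's, is what a formal exchange would cost or give: the 2-fluorophenyl member's reaction forwards together with the 1,3-dioxolan-2-yl member's backwards.

The shifts from electronic energy to free energy are +16.6 kcal/mol (the 1,3-dioxolan-2-yl member) and +15.6 kcal/mol (the 2-fluorophenyl member); the difference was -1.9 kcal/mol and becomes -2.9 kcal/mol: a change of 1.0 kcal/mol.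

In this class, where 132 pairs of 95 reactions are counted, one reaction energy shifts by 15.4 kcal/mol and a pair's difference by 0.7 kcal/mol (median sizes); in eight pairs out of ten the difference changes by 1.6 kcal/mol at most; a lower member can be named in electronic energy in 87 pairs: in free energy the same member is lower in 79, the other in 1, and the call is too close in 7; this pair is part of that count.

For one more pair from the class, take the difference as it stands in electronic energy and use that value in free energy: eight pairs out of ten stay within 1.6 kcal/mol; in 79 of the 87 ranked pairs the lower member stays the same; one reaction energy alone shifts by 15.4 kcal/mol in the median, at least double the 0.7 kcal/mol of a difference; the accuracy of the harmonic treatment is not what these counts test.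

Carried over unchanged, this pair's difference would be off by 1.0 kcal/mol, within the 1.6 kcal/mol allowed; the ranking is the same both times: the 2-fluorophenyl member lies lower in electronic energy and in free energy.

How often such an estimate holds was counted on some computed cases of the class; for further cases it may hold less often.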